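Consider the rearrangement `O[C@@:2]12C[O:4][C@@H:3]1C2>>O[C@@H:2]1C[O+:4]=[C-:3]C1`, in which a bicyclic alcohol becomes a five-membered ring holding one oxygen atom. How high is the barrier, and what is the reaction energy? On the convention of the answer: the level is B97-D3/def2-mSVP in the gas phase and the energies are given in electronic energy with zero-point energy, unless something else is named; a barrier is counted from the reactant as the data set optimised it. The energies at B97-D3/def2-mSVP are those of the data set of Grambow, Pattanaik and Green; the set checked that the motion of the imaginary mode fits the bonds that change and reports no path followed down from the saddle point; bond orders, charges and any energy named at B3LYP-D3(BJ)/def2-SVP are ours, on the data set's geometries.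

Which bonds change? In the reactant `O[C@@:2]12C[O:4][C@@H:3]1C2`, C2 and C3 are the two atoms shared by a three-membered carbon ring and a four-membered ring that holds O4. C2 bears the hydroxyl group, and C3 bears H3 and is bonded to O4. In the product `O[C@H:2]1C[C-:3]=[O+:4]C1`, the former H3 stands on C2. So C2-C3 breaks, C3-H3 breaks and C2-H3 forms. With the shared bond gone, the two small rings have merged into one ring of five atoms. C3 is left with two neighbours only, and the drawing gives it a negative formal charge beside a positive O4.

What kind of transition state is this? H3 changes its partner between two carbon atoms that are themselves bonded in the reactant, so the reacting atoms C2, C3 and H3 make a ring of three.

How high should the barrier be? The forecaster reasoned that opening the shared bond would relieve the two small rings and so make the step cheaper. It reasoned also that a divalent carbon made by giving up a carbon-carbon bond and a bond to hydrogen at once should be costly. The forecaster thought that a lone pair on O4 would soften that cost by donating to C3. It concluded that the barrier should lie above ordinary pericyclic values and below a plain homolytic rupture.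

The calculation gives a barrier of 49.3 kcal/mol in electronic energy with zero-point energy at B97-D3/def2-mSVP in the gas phase (above the reactant as the data set optimised it). On the height: the blind forecast of 52.0 kcal/mol for the barrier in electronic energy with zero-point energy at B97-D3/def2-mSVP in the gas phase (above the reactant as the data set optimised it) came out 2.7 kcal/mol too high.

Where do the two sides stand against each other? The calculation gives a reaction energy of 2.4 kcal/mol in electronic energy with zero-point energy at B97-D3/def2-mSVP in the gas phase (between the two sides as the data set optimised them). For the way back it gives a 46.9 kcal/mol reverse barrier in electronic energy with zero-point energy at B97-D3/def2-mSVP in the gas phase (above the product as the data set optimised it).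

What does the saddle point look like? The forecaster expected the shared bond to be stretched beyond a normal length and substantially broken. It pictured H3 between the two carbon atoms, and it expected H3 to be closer to C2 than to C3 but not yet at a normal bond length.

For reference, the calculation puts C2-C3 at 1.50 Å in the reactant as the data set optimised it and C3-H3 at 1.09 Å. The saddle point shows 1.38 Å for C2-H3 and 1.41 Å for C3-H3 and 1.96 Å for C2-C3 at the transition state. On the ring bond: the forecast of 2.15 Å for C2-C3 came out 0.19 Å too long. On the new bond to hydrogen: the forecast of 1.35 Å for C2-H3 came out 0.03 Å too short, which counts as a hit. For the two bonds to hydrogen, C2-H3 at the transition state, 1.38 Å, and C3-H3, 1.41 Å, are about the same. The mode that belongs to the saddle point has a single imaginary frequency of 1161i cm-1.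

How far has each bond come? For what comes next, by bond order is meant the Wiberg bond order in the IAO basis, by charge the IAO charge, at B3LYP-D3(BJ)/def2-SVP on the data set's geometries. On the two bonds to hydrogen: C2-H3 has made 48% of its change in bond order at the transition state, and C3-H3 has made 52% of its change in bond order. On the ring bond: C2-C3 has made 60% of its change in bond order. Over all three, the three forming and breaking bonds have made 53% of their change in bond order on average, and the transition state is central.

What of the bond between C3 and O4, drawn double in the product? The calculation gives a C3-O4 bond order of 1.09 at the transition state. The carbon atom itself carries a charge of 0.07 e on C3 in the reactant as the data set optimised it and a charge of -0.05 e on C3 at the transition state.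

In short: a barrier of 49.3 kcal/mol in electronic energy with zero-point energy at B97-D3/def2-mSVP in the gas phase (above the reactant as the data set optimised it); a reaction energy of 2.4 kcal/mol in electronic energy with zero-point energy at B97-D3/def2-mSVP in the gas phase (between the two sides as the data set optimised them).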